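Take the drawing and read off which groups sit on or next to the reacting atoms: `O=c1o[cH:3][cH:5][c:2](-c2ccccc2)[cH:4]1.[CH:1]#[CH:9]>>O=C1O[C@@H:3]2[CH:5]=[C:2](c3ccccc3)[C@H:4]1[CH:1]=[CH:9]2`. As drawn, from left to right, this step is a Diels-Alder reaction of a 2-pyrone with an alkyne. What do you find at C3? A hydrogen, with the ring oxygen of the pyrone as a direct neighbour. And at C4? One hydrogen again, with the carbonyl carbon of the ring ester group on one side and C2 on the other. C2 bears the phenyl group, which places that group one atom along from C4. C5, between C2 and C3, bears a hydrogen. Now look at the partner: the alkyne consists of just two carbons, C1 and C9, with one hydrogen on each.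

Which bonds are new on the product side? Two: C4-C1 forms and C3-C9 forms. Which are gone? You will find no bond that breaks outright, but the bond types change. C1-C9 drops from a triple to a double bond. Draw the pyrone ring with alternating bonds, double at C5-C3 and at C4-C2: each of these drops to a single bond, and C2-C5 rises to a double bond. What does the product look like? It is a bicycle with C3 and C4 as its bridgeheads, linked by three bridges of two atoms each: the ring oxygen with the carbonyl carbon, C5 with C2, and C9 with C1. Both bridgeheads are drawn with a defined configuration.

Both levels are run on one set of geometries, from B3LYP-D3(BJ)/def2-SVP; all energies are electronic energies in the gas phase; a reaction energy is the difference between the separate, relaxed molecules of the two sides. For this step the calculation gives a reaction energy of -36.2 kcal/mol at M06-2X/def2-TZVP and of -40.1 kcal/mol at ωB97M-V/def2-TZVP: the reaction energy shifts by -3.9 kcal/mol. For this class (389 counted steps), shifts run from -5.9 kcal/mol to -4.3 kcal/mol in eight cases of ten, with a median of -4.9 kcal/mol; among those counted, this step lies over that span. Given a further step of the class, its reaction energy at M06-2X/def2-TZVP less 4.9 kcal/mol stands for the one at ωB97M-V/def2-TZVP; 1.0 kcal/mol is the margin (how far that span reaches from its median); that margin is on the change of level alone. This step by the rule: -36.2 kcal/mol less 4.9 kcal/mol comes to -41.1 kcal/mol; at ωB97M-V/def2-TZVP the calculation gives -40.1 kcal/mol, 1.0 kcal/mol away, inside the margin; since the margin is the span's longer side, a step beyond the end nearer the median can still lie inside it.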